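Question: in the step `C[Si](C)(C)[c:3]1c(=O)o[cH:4][cH:6][cH:5]1.FC(F)[C:7]#[CH:2]>>C[Si](C)(C)[C@@:3]12C(=O)O[C@@H:4]([CH:6]=[CH:5]1)[CH:2]=[C:7]2C(F)F`, which bonds change between which labelled atoms, and what sits at those atoms? As drawn, from left to right, this step is a Diels-Alder reaction of a 2-pyrone with an alkyne. In the pyrone `C[Si](C)(C)[c:3]1c(=O)o[cH:4][cH:6][cH:5]1`, C3 carries the trimethylsilyl group and is bonded to the ring carbonyl carbon and to C5. C4, at the other end of the diene, carries one hydrogen and is bonded to the ring oxygen and to C6. The ring has six atoms, and the drawing gives it double bonds at C3-C5 and C6-C4 and a single bond at C5-C6. In the alkyne `FC(F)[C:7]#[CH:2]`, C7 carries the difluoromethyl group, C2 carries one hydrogen, and a triple bond joins the two. Two bonds form: C3-C7 joins the silylated ring carbon to the substituted alkyne carbon, and C4-C2 joins the ring carbon beside oxygen to the alkyne carbon that bears hydrogen. C3-C5 drops to a single bond, C6-C4 drops to a single bond, C5-C6 rises to a double bond, and C7-C2 drops to a double bond. In the product `C[Si](C)(C)[C@@:3]12C(=O)O[C@@H:4]([CH:6]=[CH:5]1)[CH:2]=[C:7]2C(F)F`, three bridges of two atoms each link C3 and C4: the carbonyl carbon with the ring oxygen, C5 with C6, and C7 with C2. The difluoromethyl group on C7 stands on the carbon next to the silylated C3.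

All barriers rest on electronic energies from B3LYP-D3(BJ)/def2-SVP; the geometries are those optimised in the gas phase, and a solvent model enters by single-point energies on them; barriers are heights above the separated molecules. For this step the calculation gives a barrier of 16.1 kcal/mol in the gas phase and of 17.3 kcal/mol in a conductor-like polarizable continuum model of acetonitrile, a shift of +1.2 kcal/mol with the change of medium. Looking at all 389 counted steps of this class, this change of medium moves the barrier by +1.3 kcal/mol in the median; +0.4 kcal/mol to +2.2 kcal/mol covers eight of ten steps; this step, itself counted, lies within that span. For a further step that belongs to this class, its barrier in the gas phase plus 1.3 kcal/mol stands for the one in the conductor-like model of acetonitrile; the margin on that is 0.9 kcal/mol, the span's greatest distance from the median; the margin is as wide as the shift scatters in the class and says nothing of a model's accuracy; with 0.9 kcal/mol of margin on 1.3 kcal/mol, eight cases of ten share the sign of the shift, while its size runs from +0.4 kcal/mol to +2.2 kcal/mol. On the present step 16.1 kcal/mol plus 1.3 kcal/mol comes out at 17.4 kcal/mol; in the conductor-like model of acetonitrile the calculation finds 17.3 kcal/mol, and that leaves 0.1 kcal/mol, inside the margin; the barrier in the gas phase, left as it is, lies 1.2 kcal/mol from the value computed in the conductor-like model of acetonitrile.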